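I start from the step as drawn: `[Ni:1]([Cl:3])(<-[C:5]1N(c2c(cc(C)cc2C)C)C=CN1c1c(cc(cc1C)C)C)[CH2:4][CH2:6]c1ccc(/C=C(\C#N)C(=O)NCc2ccc(OC)cc2)o1>>[NiH:1]<-1([Cl:3])(<-[C:5]2N(C=CN2c2c(C)cc(C)cc2C)c2c(cc(C)cc2C)C)<-[CH:6](=[CH2:4]1)c1ccc(o1)/C=C(\C#N)C(NCc1ccc(cc1)OC)=O`. As the drawing has it, Ni1-H6 forms, and C6-H6 breaks; C6 joins Ni1 as part of the bound alkene. As drawn, the step is a beta-hydride elimination at nickel. At the start Ni1 bears a dimesityl imidazolylidene carbene and chloride. I also find a furan ring on C6, and that ring carries a side chain with a nitrile and an amide. This is one step of the cycle, from a complex treated as formed. Though it is not drawn, at the start H6 and C6 are already held by Ni1, an agostic contact. Behind the coordinates and energies stands the neural network potential OrbMol v2. The complex was taken as a singlet throughout.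

The forecaster was given the drawing, the kind of step, the method and a note on the starting form, but no number. The forecaster saw the agostic contact as a payment already made, with only a short motion left for H6 to slide onto Ni1 and a small barrier to follow. It judged that the strongly donating carbene and the alkyl carbon C4 competed across the metal, weakening Ni1-C4 and rewarding the change to a softer alkene donor. The forecaster judged chloride a weak partner that tolerated a hydride developing nearby. The mesityl rings, it reasoned, shielded the nickel without blocking so compact a rearrangement. The furan ring was taken to weaken the breaking bond as a benzylic group does, and the remote acceptor to help back-donation from nickel into the new alkene. Against these gains stood the lost carbon to hydrogen bond, the lost agostic hold and a fuller metal, so the forecaster let the effects almost cancel and left the product slightly uphill. Because the metal to hydrogen bond tightened early from the agostic contact, it placed the saddle point late in that distance, just above a finished hydride.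

I look at the lengths now. I track the hydrogen first. Ni1-H6 is 1.63 Å before the step, 1.45 Å at the transition state and 1.45 Å after the step. On Ni1-H6 at the saddle the forecaster named 1.48 Å, which is 0.03 Å too long. Before the step C6-H6 measures 1.21 Å, and no length is given for C6-H6 at the saddle point, where the method is less sure. Then I turn to the carbon chain. Before the step Ni1-C6 is 2.12 Å. Ni1-C4 runs from 1.88 Å before the step to 2.00 Å at the saddle point. C4-C6 is 1.48 Å before the step, 1.39 Å in the transition state and 1.36 Å after the step. The other two ligands come next. At the saddle point Ni1-C5 comes to 1.90 Å; it is 1.95 Å before the step and 1.86 Å after the step. Ni1-Cl3 stands at 2.22 Å at the saddle, against 2.17 Å before the step and 2.25 Å after the step. At the start C4 stands across Ni1 from C5, at the end the former H6 from Cl3; rearranged forms were left out.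

OrbMol v2 aims to copy ωB97M-V/def2-TZVPD, and a small network taught at that level on like steps corrected its electronic energies. I turn to the energies. Energies are gas-phase electronic energy, measured from the starting form. The step costs a climb of 3.9 kcal/mol to the saddle point. One starting conformer stands behind the barrier. For the barrier the forecast stood at 6.0 kcal/mol, 2.1 kcal/mol too high. Counted from the start, the final form is 2.0 kcal/mol higher. The guess of 2.0 kcal/mol for the end minus the start met the computed value. One barrier of the step, forward or back, lies near the method's error. Zero-point energy is left out of the electronic energies, and a hydrogen moves in this step.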